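Let us start with what stands on the board. In `C1CC1[C@@H:8]([C:7]#[CH:1])[O:6][CH:9]=[CH2:3]` the carbon C8 carries four different things: a cyclopropyl ring, the ethynyl group made of C7 and C1, a hydrogen, and the ether oxygen O6. On the other side of O6 sits a vinyl group, C9 and then the terminal methylene C3. In the product `C1CC1[CH:8]=[C:7]=[CH:1][CH2:3][CH:9]=[O:6]` the oxygen belongs to an aldehyde and the cyclopropyl ring sits at one end of an allene. To get from one drawing to the other, C3-C1 forms and O6-C8 breaks. C9-O6 rises to a double bond and so does C8-C7. C3-C9 drops to a single bond, and the triple bond C7-C1 becomes a double bond. At the saddle point the reacting atoms form a ring of six atoms.

What would one say about the energies with the drawings alone? The forecaster reasoned that C8 should take on some positive character at the saddle point, and that the cyclopropyl group should help to carry it and so bring the barrier down. It also thought that bending the alkyne carbons toward an allene should cost energy, so that the barrier should lie above that of an all-alkene analogue. For the reaction energy, the forecaster argued that trading the vinyl ether for a carbonyl group should pay well, and that alkyne to allene should be about neutral or slightly costly. A small bonus was expected from the cyclopropyl group next to the allene.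

Now we need a convention: what follows is electronic energy at ωB97M-V/def2-TZVP on geometries from B3LYP-D3(BJ)/def2-SVP in the gas phase wherever nothing else is named, with each barrier counted from the reactant at its lowest located minimum. For this saddle point the calculation finds a barrier of 30.0 kcal/mol in electronic energy above the reactant at its lowest located minimum at ωB97M-V/def2-TZVP//B3LYP-D3(BJ)/def2-SVP in the gas phase. On the height of the climb, the blind forecast of 28.0 kcal/mol for the barrier in electronic energy above the reactant at its lowest located minimum at ωB97M-V/def2-TZVP//B3LYP-D3(BJ)/def2-SVP in the gas phase was 2.0 kcal/mol too low, which counts as a hit. The blind forecast of -16.0 kcal/mol for the reaction energy in electronic energy between the separate, relaxed molecules of the two sides at ωB97M-V/def2-TZVP//B3LYP-D3(BJ)/def2-SVP in the gas phase was 6.5 kcal/mol too high.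

That same saddle point can be quoted in other kinds of energy, and we walk through them one by one. As a start, going from electronic energy to electronic energy with zero-point energy at B3LYP-D3(BJ)/def2-SVP in the gas phase lowers the barrier, counted from the reactant at its lowest located minimum, by 1.3 kcal/mol. One rung further, going from electronic energy to enthalpy at B3LYP-D3(BJ)/def2-SVP in the gas phase lowers the barrier, counted from the reactant at its lowest located minimum, by 1.7 kcal/mol. With the entropy term included, going from electronic energy to free energy (harmonic, 1 atm) at B3LYP-D3(BJ)/def2-SVP in the gas phase moves the barrier, counted from the reactant at its lowest located minimum, by 0.2 kcal/mol, which counts as about the same. Then there is the treatment of low modes after Grimme: each vibration's entropy is placed between that of a harmonic oscillator and that of a free rotor, closer to the rotor the softer the vibration is, while zero-point energy and enthalpy stay harmonic. With that treatment and the other standard state we arrive at a barrier of 29.4 kcal/mol in free energy (low modes after Grimme, 1 M) above the reactant at its lowest located minimum at ωB97M-V/def2-TZVP//B3LYP-D3(BJ)/def2-SVP in the gas phase.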